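The question set is to trace the step `C[C:2]#[N+:7][CH-:6]/[C:10](C)=[C:8](/c1cccnc1)[CH3:4]>>C/[CH:2]=[N:7]/[CH:6]=[C:10](/C)[C:8](c1cccnc1)=[CH2:4]` from one end of its path to the other, and to say where its transition state lies and how high its barrier stands.

At the reactant end stands `C[C:2]#[N+:7][CH-:6]/[C:10](C)=[C:8](\[CH3:4])c1cccnc1`. C2 carries a methyl group and is joined to N7 by a triple bond. N7 bears a formal positive charge, and C6, its other neighbour, bears a formal negative charge. C6 is bonded to C10, which carries a second methyl group and a double bond to C8. C8 holds a pyridine ring and the methyl carbon C4, and H4 is one of the three hydrogens on C4.

The drawn product is `[CH2:4]=[C:8](/[C:10](C)=[CH:6]\[N:7]=[CH:2]\C)c1cccnc1`, with no formal charges: the former H4 stands on C2, C2 is joined to N7 by a double bond, and C4 is a methylene end. H4-C2 forms and H4-C4 breaks. In the same step, C4-C8 and C10-C6 each rise to a double bond and C8-C10 drops to a single bond. The chain C4, C8, C10, C6, N7, C2 holds six atoms, and H4 moves from one end of that chain to the other. The pyridine ring on C8 and the methyl groups on C2 and C10 are drawn alike on both sides. As drawn, from left to right, this step is a [1,6] shift of hydrogen from a methyl group, cis to the dipole on the far carbon of the vinyl group, to the nitrile carbon of a C-vinyl nitrile ylide, giving a 2-azatriene.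

The setting, unless another is named: electronic energy, B3LYP-D3(BJ)/def2-SVP, the gas phase, with a barrier measured from the minimum at the reactant end of the path. The bond orders are of Wiberg's kind, in the IAO basis and the charges are IAO charges.

The atoms to look at are H4, C4 and C2: 3% into the stretch of the path in which the bonds change, the electronic energy at B3LYP-D3(BJ)/def2-SVP in the gas phase stands at 4.1 kcal/mol above the minimum at the reactant end of the path; H4-C2 is 2.06 Å long (bond order 0.06), H4-C4 is 1.12 Å long (0.89).

Where does the transition state lie? The transition state lies at 55% of the stretch of the path in which the bonds change.

How far along is the transition state in bond order? The two forming and breaking bonds have made 40% of their change in bond order at the transition state, on average: by that measure (under 40% early, over 60% late) it is central; where it lies on the way, in per cent of the stretch, is another measure.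

How high is the barrier? The calculation gives a 9.0 kcal/mol barrier at B3LYP-D3(BJ)/def2-SVP in the gas phase, in electronic energy, above the minimum at the reactant end of the path. Beside it stands a 12.5 kcal/mol barrier at ωB97M-V/def2-TZVP//B3LYP-D3(BJ)/def2-SVP in the gas phase, in electronic energy, above the minimum at the reactant end of the path.

Along the path the bonds change in one stage.

The bonds to read next are H4-C2 and H4-C4: 75% into the stretch of the path in which the bonds change, the electronic energy at B3LYP-D3(BJ)/def2-SVP in the gas phase stands at 0.2 kcal/mol below the minimum at the reactant end of the path; H4-C2 is 1.14 Å long (bond order 0.77), H4-C4 is 1.68 Å long (0.14).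

The point at 75% of that stretch is not the path's end: its energy stands 20.5 kcal/mol above the minimum at the product end of the path. Over the step the calculation finds a -20.7 kcal/mol reaction energy at B3LYP-D3(BJ)/def2-SVP in the gas phase, in electronic energy, between the minima at the two ends of the path.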